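Look first at what stands on the reacting atoms, and claim nothing beyond the drawing. In `C[C:6](Cl)=[C:5]=O`, C6 carries a methyl group and a chlorine and is doubly bonded to C5, the central carbon of a ketene, which holds the oxygen of that unit. In `CC(C(C)C)=[C:3]=[O:2]`, C3 is the central carbon of a second ketene, O2 is its oxygen, and the carbon next to C3 bears a methyl group and an isopropyl group. The step as drawn is `C[C:6](Cl)=[C:5]=O.CC(C(C)C)=[C:3]=[O:2]>>C/C(C(C)C)=[C:3]1\[C@@:6](C)(Cl)[C:5](=O)[O:2]1`. As drawn, from left to right, this step is a [2+2] cycloaddition of two ketenes to a 4-alkylidene beta-lactone (the diketene type).

Which bonds have to change? Two bonds form, C6-C3 and C5-O2. C6-C5 drops to a single bond, and C3-O2 drops to a single bond. The drawn product `C/C(=[C:3]1/[O:2][C:5](=O)[C@:6]1(C)Cl)C(C)C` holds a four-membered ring, and that ring keeps a carbonyl group and carries an exocyclic carbon-carbon double bond. Read round the ring, the atoms run C3, C6, C5, O2. The drawing stops there: it gives neither a sequence for the two new bonds nor a height for the barrier.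

What might one expect from these structures alone? The forecaster reasoned that a ketene's central carbon would be electron poor, and that its alpha carbon and oxygen would be electron rich. It expected C6 to reach for C3 first. That attack should build up charge on O2. The forecaster thought that O2 would then swing onto C5 to close the ring. The forecaster concluded that the path would run in two stages. The forecaster judged that the transition state would be central. The forecaster argued that the groups on C6 would make that carbon a weaker nucleophile, and that the alkyl groups beside C3 would make C3 a weaker electrophile. It reasoned that attraction between the hydrocarbon groups in the complex should help the partners sit close. It guessed a value for the barrier from these opposing pulls.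

Each of those claims needs a number, and each number needs its terms. What follows is electronic energy at B3LYP-D3(BJ)/def2-SVP in the gas phase wherever nothing else is named, with each barrier counted from the complex of the two partners. The bond orders are of Wiberg's kind, in the IAO basis.

Now the path itself. Where do the atoms of the two new contacts stand at the start of the stretch in which the bonds change? At 3% of the stretch of the path in which the bonds change the electronic energy at B3LYP-D3(BJ)/def2-SVP in the gas phase is 17.5 kcal/mol above the complex of the two partners, with C6-C3 at 2.44 Å (bond order 0.08), C5-O2 at 2.46 Å (0.03).

How high is the pass, and what does a second method say of it? In the calculation, the climb comes out as a barrier in electronic energy above the complex of the two partners at B3LYP-D3(BJ)/def2-SVP in the gas phase that comes to 26.2 kcal/mol. Beside it stands a barrier in electronic energy above the complex of the two partners at ωB97M-V/def2-TZVP//B3LYP-D3(BJ)/def2-SVP in the gas phase that comes to 26.5 kcal/mol. The blind forecast of 22.0 kcal/mol for the barrier in electronic energy above the complex of the two partners at B3LYP-D3(BJ)/def2-SVP in the gas phase lies 4.2 kcal/mol under the calculated value.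

A height is one thing and a place another. Where on the path does the pass lie? The transition state lies at 30% of the stretch of the path in which the bonds change. On its place among the bond changes, the blind forecast that the transition state would be central does not hold: judged by how far the bond changes have come, the transition state is early.

Then the sequence. Do C6-C3 and C5-O2 change together, or one after the other? The measure to compare is the place on the path that belongs to each bond. C6-C3 is half changed at 35% of the stretch of the path in which the bonds change, and C5-O2 is half changed at 53% of that stretch. At the transition state, C5-O2 is less advanced than C6-C3. The blind forecast that C6-C3 would change before C5-O2 along the path holds: along the path C5-O2 lags behind C6-C3.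

What of the form of the whole path, one stretch of change or two? The forecast that the path would run in two stages does not hold: the path runs in one stage.

One check remains. Which lengths and bond orders stand at the close of the stretch? At 99% of the stretch of the path in which the bonds change the electronic energy at B3LYP-D3(BJ)/def2-SVP in the gas phase is 15.6 kcal/mol below the complex of the two partners, with C6-C3 at 1.54 Å (bond order 0.95), C5-O2 at 1.40 Å (0.95). At 99% of that stretch the path is not yet at its end: the energy there lies 15.1 kcal/mol above the minimum at the product end of the path. The calculation gives a reaction energy in electronic energy between the minima at the two ends of the path at B3LYP-D3(BJ)/def2-SVP in the gas phase that comes to -30.7 kcal/mol.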